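`C[c:9]1[n:4][n:8][cH:1][n:2][n:7]1.N#C/[CH:5]=[CH:10]/C(F)(F)F`

Notes to self, on this step. On the ring, C9 carries a methyl group and C1 carries only a hydrogen. On the alkene, C5 carries the cyano group and C10 the trifluoromethyl group. The ring is six-membered, with four nitrogens and two carbons. C9 sits between N4 and N7, and C1 sits between N8 and N2.

As drawn: `C[c:9]1[n:4][n:8][cH:1][n:2][n:7]1.N#C/[CH:5]=[CH:10]/C(F)(F)F>>C[C@:9]12[N:4]=[N:8][C@H:1]([N:2]=[N:7]1)[C@@H:10](C(F)(F)F)[C@@H:5]2C#N`

As drawn, from left to right, this step is a Diels-Alder reaction of an azine with an alkene or allene.

Two bonds form: C9-C5 and C1-C10. In the drawing, C5-C10 drops to a single bond, and N4-N8 and N7-N2 each rise to a double bond. In the drawn adduct, C1 and C9 are joined through N8 and N4 on one side, through N2 and N7 on another, and through C10 and C5 on the third.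

The forecaster reasoned that both partners were electron poor and that the attractive frontier interaction would be weak. The forecaster concluded that this mismatch would make itself felt in the barrier above the complex. The forecaster thought C1 would be the more electrophilic ring carbon because it carried only a hydrogen. It reasoned, mistakenly, that the cyano group on C5 would leave C10 as the nucleophilic end of the alkene; a cyano group in fact makes the far carbon electrophilic. The forecaster expected C1-C10 to change before C9-C5. It argued that the methyl group on C9 would hold C9-C5 back. The forecaster expected one stage, with both bonds partly formed at the saddle point and no open intermediate. The forecaster also expected the transition state to sit central, neither early nor late.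

For the numbers from here on: the level is B3LYP-D3(BJ)/def2-SVP in the gas phase, the energies are given in electronic energy and a barrier is counted from the complex of the two partners, unless something else is named. Likewise, by bond order is meant the Wiberg bond order in the IAO basis, by charge the IAO charge.

The atoms to watch are C9, C5, C1 and C10. Once 2% of the stretch of the path in which the bonds change lies behind, the electronic energy at B3LYP-D3(BJ)/def2-SVP in the gas phase has come to 9.7 kcal/mol above the complex of the two partners; C9-C5 measures 2.71 Å (bond order 0.04), C1-C10 measures 2.61 Å (0.06).

Where does the transition state lie? The transition state is reached at 54% of the stretch of the path in which the bonds change.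

For the height of that saddle point, the calculation has a barrier that comes to 23.4 kcal/mol in electronic energy above the complex of the two partners at ωB97M-V/def2-TZVP//B3LYP-D3(BJ)/def2-SVP in the gas phase. Beside it stands a barrier that comes to 21.1 kcal/mol in electronic energy above the complex of the two partners at B3LYP-D3(BJ)/def2-SVP in the gas phase. The blind forecast of 25.0 kcal/mol for the barrier in electronic energy above the complex of the two partners at B3LYP-D3(BJ)/def2-SVP in the gas phase was 3.9 kcal/mol too high.

How far have the forming bonds come at the saddle point? The blind forecast that the transition state would be central does not hold: at the transition state the two forming bonds stand, on average, at 39% of their change in bond order; under 40% counts as early and over 60% as late, so it is early; the per cent of the stretch measures something else, the place on the way.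

Do C1-C10 and C9-C5 change together or one after the other? The blind forecast that C1-C10 would change before C9-C5 along the path has the numbers leaning its way: they put C1-C10 ahead, though not by enough on every measure for a firm call.

Now the shape of the path. The forecast that the path would run in one stage holds: the path has a single stage.

Next, C9-C5 and C1-C10 once more, on the other side of the saddle point. Once 96% of the stretch of the path in which the bonds change lies behind, the electronic energy at B3LYP-D3(BJ)/def2-SVP in the gas phase has come to 1.4 kcal/mol below the complex of the two partners; C9-C5 measures 1.77 Å (bond order 0.80), C1-C10 measures 1.61 Å (0.90).

From the point at 96% of that stretch the energy has 9.2 kcal/mol yet to fall to the minimum at the product end of the path. The calculation puts the step at a -10.6 kcal/mol reaction energy in electronic energy between the minima at the two ends of the path at B3LYP-D3(BJ)/def2-SVP in the gas phase. With the geometries unchanged, a better level, ωB97M-V/def2-TZVP, gives this step a reaction energy of -16.9 kcal/mol.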